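Question: how do the two aldehydes `[H]/N=C/C=O` and `CC=O` join to the ring compound `[H]/N=C/C1OC(C)O1`, where along the path does the saddle point lie, and how high is it?

Start with the groups on the reacting atoms. In `[H]/N=C/[CH:9]=[O:8]` the aldehyde carbon C9 carries the oxygen O8, one hydrogen and an imine carbon, itself doubly bonded to a nitrogen that bears a hydrogen. In `C[CH:3]=[O:6]` the aldehyde carbon C3 carries the oxygen O6, one hydrogen and a methyl group. In the product each carbon is joined to both oxygens, so the drawn ring has four members, two carbons alternating with two oxygens. C9-O6 forms and C3-O8 forms. C9-O8 drops to a single bond, and C3-O6 drops to a single bond. The reacting atoms make up a ring of four atoms at the transition state.

From the structures alone, the forecaster reasoned that a face-to-face union of two double bonds has no allowed balanced route, so that the path would have to lean on polar character. It reasoned that the methyl group should make O6 the better donor, and that the imine next to C9 should make that carbon the better acceptor. The attack of O6 on C9 was therefore expected to come first, with O8 closing onto C3 afterwards. The forecaster concluded that the saddle point should be late, and that the path should cross one saddle point in two stages. Two carbonyl pi bonds have to be given up for a small ring, so the forecaster expected a very costly climb.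

Now the calculation, from the reactant end onward. Two conventions come first: bond orders are Wiberg bond orders in the IAO basis, and what follows is electronic energy at B3LYP-D3(BJ)/def2-SVP in the gas phase wherever nothing else is named, with each barrier counted from the complex of the two partners. On the way up the things to look at are the two oxygen-to-carbon contacts across the ring: at 26% of the stretch of the path in which the bonds change the electronic energy at B3LYP-D3(BJ)/def2-SVP in the gas phase is 33.5 kcal/mol above the complex of the two partners, with C9-O6 at 2.03 Å (bond order 0.15), C3-O8 at 2.08 Å (0.12). The next question is where the top lies, and the transition state comes at 54% of the stretch of the path in which the bonds change. As to its position, the blind forecast that the transition state would be late does not hold: judged by how far the bond changes have come, the transition state is central. At the top the calculation finds a 46.9 kcal/mol barrier in electronic energy above the complex of the two partners at B3LYP-D3(BJ)/def2-SVP in the gas phase. A single-point energy on the same geometry yields a 43.5 kcal/mol barrier in electronic energy above the complex of the two partners at ωB97M-V/def2-TZVP//B3LYP-D3(BJ)/def2-SVP in the gas phase. On the height, the blind forecast of 45.0 kcal/mol for the barrier in electronic energy above the complex of the two partners at B3LYP-D3(BJ)/def2-SVP in the gas phase lies 1.9 kcal/mol under the calculated value and counts as a hit.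

Beyond the top the same two contacts are again what to look at: at 75% of the stretch of the path in which the bonds change the electronic energy at B3LYP-D3(BJ)/def2-SVP in the gas phase is 36.6 kcal/mol above the complex of the two partners, with C9-O6 at 1.66 Å (bond order 0.73), C3-O8 at 1.71 Å (0.71). How do the midpoints of the two new bonds lie? Here C9-O6 is half changed at 55% of the stretch of the path in which the bonds change, and C3-O8 is half changed at 57% of that stretch. Turning to the sequence: the blind forecast that C9-O6 would change before C3-O8 along the path stays open: the calculation does not settle it. The forecast that the path would run in two stages does not hold: the path has a single stage.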